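`C=C/[CH:2]=[N+:9](/C)[CH2-:7].C[C:1]#[C:6]C(F)F`

Both reactions join the same alkyne, `C[C:1]#[C:6]C(F)F`, to a ylide whose dipole runs over C2, N9 and C7, and N9 carries a methyl group in each ylide. The alkyne has a methyl group on C1 and a difluoromethyl group on C6. The vinyl member is drawn as `C=C/[CH:2]=[N+:9](/C)[CH2-:7].C[C:1]#[C:6]C(F)F>>C=C[C@@H:2]1[N:9](C)[CH2:7][C:6](C(F)F)=[C:1]1C`. The hydrogen member starts from `[CH2:2]=[N+:9]([CH2-:7])C` and ends in `C[C:1]1=[C:6](C(F)F)[CH2:7][N:9](C)[CH2:2]1`. In each, C2-C1 forms and C7-C6 forms in the same step. Each product is drawn with a five-membered ring that holds N9. In the products the triple bond between C1 and C6 is drawn double, and N9 stands neutral with three single bonds.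

The one change sits on C2. The vinyl member carries a vinyl group there, and the hydrogen member has a bare methylene end. C2 gains a bond in the step: the change stands directly on a reacting atom.

What might a vinyl group on C2 do to the barrier? The forecaster reasoned that the group would spread the pi system of the ylide over a longer chain. It expected that delocalization to be lost once C2 bonds to C1. It thought this loss would outweigh a small benefit to the donor orbital of the ylide. The forecaster concluded that the hydrogen member would have the lower barrier, and it guessed the size of the gap as well.

Unless the sentence names something else, read every energy as electronic energy at ωB97M-V/def2-TZVP on geometries from B3LYP-D3(BJ)/def2-SVP in the gas phase and every barrier as measured from the complex of the two partners. The order of the two barriers comes first: the blind forecast that the hydrogen member would have the lower barrier holds: the barrier in electronic energy above the complex of the two partners at ωB97M-V/def2-TZVP//B3LYP-D3(BJ)/def2-SVP in the gas phase for the hydrogen member, 3.1 kcal/mol, is lower than that for the vinyl member, 5.7 kcal/mol. The blind forecast of 2.0 kcal/mol for the gap by which the hydrogen member would lie below the other, both barriers taken in electronic energy above the complex of the two partners at ωB97M-V/def2-TZVP//B3LYP-D3(BJ)/def2-SVP in the gas phase, came out 0.6 kcal/mol too small, which counts as a hit.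

With the vinyl group on C2 in place, the barrier in electronic energy above the complex of the two partners at ωB97M-V/def2-TZVP//B3LYP-D3(BJ)/def2-SVP in the gas phase of the vinyl member lies 2.6 kcal/mol above that of the hydrogen member.

What happens at the atom that carries the change? For the transition states, bond orders are Wiberg bond orders in the IAO basis and charges are IAO charges, at B3LYP-D3(BJ)/def2-SVP. The question belongs to C2, which bonds to C1 in the step. The charge on C2 at the transition state of the hydrogen member, -0.32 e, is more negative than that at the transition state of the vinyl member, -0.13 e.

How evenly do C2-C1 and C7-C6 come on in each member? The synchronicity at the transition state of the vinyl member, 0.79, is smaller than that at the transition state of the hydrogen member, 0.96. At the transition state of the hydrogen member, C2-C1 and C7-C6 are about equally far along.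

Where on the path do the two transition states stand? The transition state is early in both members. The two members are about the same in the mean share of their change in bond order that the two forming bonds have made, the charge on C1 and the charge on C6, all at the transition state.

Where does each step end? Both end in the five-membered ring drawn above. The reaction energy in electronic energy between the minima at the two ends of the path at ωB97M-V/def2-TZVP//B3LYP-D3(BJ)/def2-SVP in the gas phase for the vinyl member, -76.6 kcal/mol, is higher than that for the hydrogen member, -83.2 kcal/mol.

One atom remains. C7 is a methylene end in both members and bonds to C6 in the step. The charge on C7 at the transition state of the hydrogen member, -0.31 e, is more negative than that at the transition state of the vinyl member, -0.27 e.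

Which charge goes with the barrier in this pair?

In this pair the lower barrier in electronic energy above the complex of the two partners at ωB97M-V/def2-TZVP//B3LYP-D3(BJ)/def2-SVP in the gas phase goes with the more negative charge on C7 at the transition state.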